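As drawn, the two reactions share one partner, the five-membered cyclic enol ether `[CH:6]1=[CH:7]OCC1`, whose ring oxygen sits directly on C7 while C6 carries a methylene group of the ring. The other partner is a ketene, `O=[C:8]=[CH:4]Cl` in the chloro member and `[CH2:4]=[C:8]=O` in the hydrogen member. The group that varies stands on C4, an atom that itself takes up a new bond. C8, the carbonyl carbon next to it, takes up the other. In the chloro member the whole change is `O=[C:8]=[CH:4]Cl.C1C[CH:6]=[CH:7]O1>>O=[C:8]1[C@H:4](Cl)[C@@H:7]2OCC[C@H:6]12`: the bonds C4-C7 and C8-C6 form, and a four-membered ketone is fused to the ether ring.

From the structures alone, the forecaster reasoned that the enol ether would attack the central carbon of the ketene. It reasoned that a chlorine on C4 should pull electron density away and make C8 the better target. The forecaster thought the chlorine would also help to spread the negative charge that should gather on the ketene part during the attack. Any cost of the halogen's size was expected to be secondary. The forecaster concluded that the chloro member would have the lower barrier, with a gap of the size it thought usual for such an exchange.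

For the energies a convention is needed: unless something else is named, an energy here is an electronic energy at ωB97M-V/def2-TZVP on geometries from B3LYP-D3(BJ)/def2-SVP in the gas phase, and a barrier is counted from the separated molecules. On the order of the two members, the blind forecast that the chloro member would have the lower barrier holds: the barrier in electronic energy above the separated molecules at ωB97M-V/def2-TZVP//B3LYP-D3(BJ)/def2-SVP in the gas phase for the hydrogen member, 15.7 kcal/mol, is higher than that for the chloro member, 5.2 kcal/mol. As for the size of the difference, the blind forecast of 3.0 kcal/mol for the gap by which the chloro member would lie below the other, both barriers taken in electronic energy above the separated molecules at ωB97M-V/def2-TZVP//B3LYP-D3(BJ)/def2-SVP in the gas phase, came out 7.5 kcal/mol too small. In the calculation, the barrier in electronic energy above the separated molecules at ωB97M-V/def2-TZVP//B3LYP-D3(BJ)/def2-SVP in the gas phase of the chloro member lies 10.5 kcal/mol below that of the hydrogen member.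

The transition states can now be set side by side, bond by bond. The substituent stands on C4, and the bond to ask about here is C4-C7. The optimised structures say that C4-C7 at the transition state of the chloro member, 2.83 Å, is longer than that bond at the transition state of the hydrogen member, 2.63 Å. For the bond at the neighbouring carbon, C8-C6 at the transition state of the hydrogen member, 1.67 Å, is shorter than that bond at the transition state of the chloro member, 1.92 Å.

How far each bond has come is counted in bond orders; the bond orders are of Wiberg's kind, in the IAO basis, at B3LYP-D3(BJ)/def2-SVP. Within the chloro member, C8-C6 is further along than C4-C7 at the transition state of the chloro member, and the transition state of the chloro member is early. Within the hydrogen member, at the transition state of the hydrogen member, C4-C7 is less advanced than C8-C6, and the transition state of the hydrogen member is central. On the evenness of the two bond changes, the synchronicity at the transition state of the chloro member, 0.29, is smaller than that at the transition state of the hydrogen member, 0.46. Where the step ends is a separate matter: the reaction energy in electronic energy between the separate, relaxed molecules of the two sides at ωB97M-V/def2-TZVP//B3LYP-D3(BJ)/def2-SVP in the gas phase for the hydrogen member, -25.9 kcal/mol, is higher than that for the chloro member, -34.5 kcal/mol.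

There remains the mean progress of the forming bonds, for which the mean share of their change in bond order that the two forming bonds have made at the transition state of the chloro member, 28%, is smaller than that at the transition state of the hydrogen member, 49%. How does this share go with the barrier in the pair?

In this pair the lower barrier in electronic energy above the separated molecules at ωB97M-V/def2-TZVP//B3LYP-D3(BJ)/def2-SVP in the gas phase goes with the smaller mean share of their change in bond order that the two forming bonds have made at the transition state.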